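Look first at what hangs on the reacting atoms. In `C/[CH:2]=[S+:1]/[O-:5]` the carbon C2 carries a methyl group and a hydrogen and is double-bonded to S1, and S1 carries O5, with a formal plus on sulfur and a formal minus on oxygen. In the isopropyl member the other partner is `[CH2:3]=[CH:9]C(=O)C(C)C`: C3 is a methylene end, and C9 carries one hydrogen and the ketone carbonyl. The whole change for that member is `C/[CH:2]=[S+:1]/[O-:5].CC(C)C(=O)[CH:9]=[CH2:3]>>CC(C)C(=O)[C@H:9]1[O:5][S:1][C@H:2](C)[CH2:3]1`.

C2-C3 forms and O5-C9 forms. C2-S1 drops to a single bond and C3-C9 drops to a single bond. The reacting atoms form a ring of five atoms, and the product ring holds S1, O5, C9, C3 and C2, with the acyl group on C9.

One thing varies across the five: the group on the carbonyl carbon, one atom away from C9. As drawn, the members fall into two sets. Isopropyl, cyclopropyl and tert-butyl, as in `C=CC(=O)C(C)(C)C`, join the carbonyl through a saturated carbon. Vinyl and 2-furyl, as in `C=CC(=O)c1ccco1`, join it through a carbon of a double bond.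

The forecaster reasoned that the group would matter through the cost of reaching the reactive shape and through its tuning of the alkene. The forecaster reasoned that tert-butyl would already favour that shape in the free ketone and would give the lowest barrier. The forecaster expected that vinyl would come next, since added conjugation should lower the accepting orbital. The forecaster judged that isopropyl would show a weaker form of the tert-butyl effect and would sit in the middle. The forecaster argued that cyclopropyl would push electron density into the carbonyl and would stand above isopropyl. The forecaster reasoned that the 2-furyl ring would push hardest of all and would have the highest barrier.

Time to put energies on the climb: the level is ωB97M-V/def2-TZVP//B3LYP-D3(BJ)/def2-SVP in the gas phase and the energies are given in electronic energy, unless something else is named; a barrier is counted from the separated molecules.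

The blind forecast that the barriers would rise in the order the tert-butyl member, the vinyl member, the isopropyl member, the cyclopropyl member and the 2-furyl member does not hold: in rising order of the barrier in electronic energy above the separated molecules at ωB97M-V/def2-TZVP//B3LYP-D3(BJ)/def2-SVP in the gas phase: the isopropyl member, 13.7 kcal/mol, and the tert-butyl member, 14.0 kcal/mol, and the vinyl member, 14.2 kcal/mol, and the 2-furyl member, 14.6 kcal/mol, about the same; the cyclopropyl member, 15.7 kcal/mol.

The climb spans a range of 2.0 kcal/mol between the lowest and the highest value of the barrier in electronic energy above the separated molecules at ωB97M-V/def2-TZVP//B3LYP-D3(BJ)/def2-SVP in the gas phase in the series.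

What else moves from member to member? Start with the energy of the whole reaction.

In rising order of the reaction energy in electronic energy between the separate, relaxed molecules of the two sides at ωB97M-V/def2-TZVP//B3LYP-D3(BJ)/def2-SVP in the gas phase: the isopropyl member, -36.6 kcal/mol, and the cyclopropyl member, -36.5 kcal/mol, and the vinyl member, -36.2 kcal/mol, about the same; the tert-butyl member, -35.0 kcal/mol, and the 2-furyl member, -34.5 kcal/mol, about the same.

Next come the two new bonds at the saddle point. For this question, by bond order is meant the Wiberg bond order in the IAO basis, at B3LYP-D3(BJ)/def2-SVP.

The transition state is early in all five members.

Taking the isopropyl member, C2-C3 stands at 47% of its change in bond order at the transition state of the isopropyl member, and O5-C9 stands at 26% of its change in bond order.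

The two forming bonds have made 37% of their change in bond order on average.

For the cyclopropyl member, C2-C3 stands at 47% of its change in bond order at the transition state of the cyclopropyl member, and O5-C9 stands at 26% of its change in bond order.

In the vinyl member, C2-C3 stands at 47% of its change in bond order at the transition state of the vinyl member, and O5-C9 stands at 25% of its change in bond order.

Turning to the 2-furyl member, at the transition state of the 2-furyl member, C2-C3 is further along than O5-C9.

How evenly do the two bonds change? One figure for that is the synchronicity.

The saturated set gives a synchronicity of 0.71 at the transition state of the isopropyl member, a synchronicity of 0.71 at the transition state of the tert-butyl member and a synchronicity of 0.71 at the transition state of the cyclopropyl member.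

The other set gives a synchronicity of 0.68 at the transition state of the vinyl member and a synchronicity of 0.69 at the transition state of the 2-furyl member.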